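Here is the step on the board, and for the moment you have nothing but the structures: `COc1cccc(-c2cccc[c:7]2[N+:8]#[C-:3])c1>>COc1cccc(-c2cccc[c:7]2[C:3]#[N:8])c1`. What would you think of first? The forecaster thought of a slide: the ring carbon C7 would pass from N8 across to C3, and the triple bond between those two atoms would stay in place. As drawn, from left to right, this step is a rearrangement of an isocyanide to a nitrile.

Check the drawing for yourself. In the reactant, C7 is bonded to N8, N8 carries a formal plus charge, and the terminal atom C3 carries a formal minus charge. In the product, C3 stands between C7 and N8, and neither atom carries a formal charge. So C7-N8 breaks and C7-C3 forms, while C3 and N8 are joined by a triple bond on both sides. The second ring, with its methoxy group, is attached to the carbon next to C7.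

What then of the transition state? The forecaster pictured a bridged, roughly triangular structure with C7 bound partly to N8 and partly to C3. How high should the climb to it be? The forecaster reasoned that a strong carbon-nitrogen single bond to a ring carbon would have to break, with the new bond only partly made at the saddle point. It argued that a migrating aryl group would do somewhat better than an alkyl group, with the ipso carbon carrying the bridging electron density in its pi system. The forecaster inferred a single figure for the barrier from those two thoughts. And the shape? The forecaster expected a strongly exothermic step, but it reasoned that the bridged geometry would force the transition state to stand midway. It concluded that the structure would be central, with the two partial bonds nearly balanced. The forecaster guessed a length for each of them, and it expected C7-C3 to be slightly the longer of the two.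

Now to the calculation. The path runs in one stage. Start with the height of the climb. Barriers are counted from the minimum at the reactant end of the path; unless something else is named they are given in electronic energy, in the gas phase, at ωB97M-V/def2-TZVP//B3LYP-D3(BJ)/def2-SVP. How much does the answer depend on the method? With the saddle point and the minima on both sides kept as optimised at B3LYP-D3(BJ)/def2-SVP, the barrier in electronic energy above the minimum at the reactant end of the path in the gas phase comes to 42.6 kcal/mol at B3LYP-D3(BJ)/def2-SVP, 39.9 kcal/mol at B3LYP-D3(BJ)/def2-TZVP, 38.5 kcal/mol at M06-2X/6-31G(d), 39.2 kcal/mol at ωB97X-D/def2-TZVP and 37.3 kcal/mol at ωB97M-V/def2-TZVP. The blind forecast of 34.0 kcal/mol for the barrier in electronic energy above the minimum at the reactant end of the path at ωB97M-V/def2-TZVP//B3LYP-D3(BJ)/def2-SVP in the gas phase was 3.3 kcal/mol too low.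

And the other end of the path? The two ends are separated by a reaction energy of -20.0 kcal/mol in electronic energy between the minima at the two ends of the path at ωB97M-V/def2-TZVP//B3LYP-D3(BJ)/def2-SVP in the gas phase. Does a continuum around the molecule change the climb? Going from the gas phase to the SMD (solvation model based on density) continuum model of acetonitrile at B3LYP-D3(BJ)/def2-SVP, in electronic energy, moves the barrier, counted from the reactant at its lowest located minimum, by 0.6 kcal/mol, which counts as about the same. Going from the gas phase to the SMD (solvation model based on density) continuum model of toluene at B3LYP-D3(BJ)/def2-SVP, in electronic energy, moves the barrier, counted from the reactant at its lowest located minimum, by 0.2 kcal/mol, which counts as about the same.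

Now the lengths, and take the bond that breaks. The reactant has C7-N8 at 1.38 Å at the reactant end of the path. The saddle point has C7-N8 at 1.79 Å at the transition state. The forecast of 1.80 Å for C7-N8 was 0.01 Å too long, which counts as a hit.

Turn to the bond that forms. The product has C7-C3 at 1.44 Å at the product end of the path. In the optimised saddle point you find C7-C3 at 1.64 Å at the transition state. The forecast of 1.85 Å for C7-C3 was 0.21 Å too long.

How far has each bond travelled by the saddle point? By bond order is meant the Wiberg bond order in the IAO basis, by charge the IAO charge, at B3LYP-D3(BJ)/def2-SVP. Look at the charges, each beside its own reactant value. The calculation assigns a charge of -0.10 e on N8 at the reactant end of the path and a charge of -0.17 e on N8 at the transition state. Beside them stand a charge of 0.08 e on C7 at the reactant end of the path and a charge of 0.09 e on C7 at the transition state. The remaining atom has a charge of -0.08 e on C3 at the reactant end of the path and a charge of -0.07 e on C3 at the transition state.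

Now the bonds themselves. The saddle point carries a bond order of 0.69 for C7-C3 and a bond order of 0.45 for C7-N8. Set against the two ends of the path, C7-C3 has made 62% of its change in bond order, and C7-N8 has made 59% of its change in bond order. On average the two forming and breaking bonds stand at 61% of their change in bond order. The pair of bonds has a synchronicity of 0.98 at the transition state. So where does the transition state stand? The blind forecast that the transition state would be central does not hold: this is a late transition state.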